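`C[Si](C)(C)[N:1]=[N+:6]=[N-:7].N#C[C:3](C#N)=[CH2:5]>>C[Si](C)(C)[N:1]1[N:6]=[N:7][CH2:5][C:3]1(C#N)C#N`

`Clc1ccc([N:1]=[N+:6]=[N-:7])cc1.N#C[C:3](C#N)=[CH2:5]>>N#C[C:3]1(C#N)[N:1](c2ccc(Cl)cc2)[N:6]=[N:7][CH2:5]1`

The two reactions shown share their class: either one, taken from left to right as drawn, is a 1,3-dipolar cycloaddition of an azide to an alkene.

Both the trimethylsilyl member and the 4-chlorophenyl member have the same alkene on the left-hand side, with two cyano groups on C3 and a methylene end at C5, and each has an azide chain of three nitrogens, N1, N6 and N7, as its second molecule. On the right-hand side of each stands one molecule, with a ring of five atoms made of N1, N6, N7, C5 and C3.

The bond changes are the same in both members. N1-C3 and N7-C5 are the two new bonds. N1-N6 drops to a single bond, and C3-C5 drops to a single bond. As drawn, no pair of atoms bonded on the left-hand side comes apart entirely. The plus charge on N6 and the minus charge on N7 are gone from the ring.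

One group is changed, and it is the group on N1. In the trimethylsilyl member, N1 carries a silicon atom with three methyl groups. In the 4-chlorophenyl member, N1 carries a carbon of a benzene ring, and the chlorine stands on the ring carbon opposite that one. On the left-hand side, this group is on the end nitrogen of the azide chain, an atom whose bonds change. On the right-hand side, it is on the same atom, now the ring nitrogen between N6 and C3. The silicon and the attached ring carbon are directly on N1, and the chlorine is further off.

The four numbers rest on the structures optimised in the gas phase; right-hand side less left-hand side, taken between the separate, relaxed molecules of the two sides: that is either member's reaction energy; what is compared throughout is the electronic reaction energy at B3LYP-D3(BJ)/def2-SVP; a difference of 1.0 kcal/mol or less is too close to call; above that, the lower reaction energy is the more negative or less positive one.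

In the gas phase the trimethylsilyl member shows a reaction energy of -15.4 kcal/mol, the 4-chlorophenyl member one of -16.1 kcal/mol; neither is named as the lower, since 0.7 kcal/mol is too close to call.

The trimethylsilyl member's reaction energy in a conductor-like polarizable continuum model of acetonitrile amounts to -13.5 kcal/mol, the 4-chlorophenyl member's to -15.0 kcal/mol, so that the 4-chlorophenyl member lies 1.5 kcal/mol lower.

The difference, the 4-chlorophenyl member's reaction energy less the trimethylsilyl member's, is what a formal exchange would cost or give: the 4-chlorophenyl member's reaction forwards together with the trimethylsilyl member's backwards.

On going from the gas phase to the conductor-like model of acetonitrile the reaction energy of the trimethylsilyl member shifts by +1.9 kcal/mol, the one of the 4-chlorophenyl member by +1.1 kcal/mol; the difference between the two changes by 0.8 kcal/mol, from -0.7 kcal/mol to -1.5 kcal/mol.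

For this class the count runs over 837 pairs, which draw on 758 reactions: signs aside, the median is 1.0 kcal/mol for a reaction energy's shift and 0.5 kcal/mol for a difference's change, and 1.3 kcal/mol bounds the change in eight pairs out of ten; of 574 pairs with a lower member in the gas phase, that member is still the lower in the conductor-like model of acetonitrile in 505, the other one in 8, and the call is too close in 61; the pairs counted for the class include this pair.

On a further pair from this class, the difference in the gas phase serves as the estimate in the conductor-like model of acetonitrile, to within 1.3 kcal/mol eight times out of ten; of the 574 ranked pairs the ranking survives in 505; a difference changes by 0.5 kcal/mol in the median, a reaction energy on its own shifts by 1.0 kcal/mol: at least twice as much; the counts compare one setting with the other and give no verdict on the continuum model.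

This pair's own difference changes by 0.8 kcal/mol between the two settings, within the rule's 1.3 kcal/mol; no ranking can be given in the gas phase; in the conductor-like model of acetonitrile the 4-chlorophenyl member is the lower.

How often such an estimate holds was counted on some computed cases of the class; for further cases it may hold less often.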